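I look at the reacting atoms and at what sits on them. The step as drawn is `C=C[O-:3].CO[C:4](=O)[C:1](OC(C)=O)=[CH2:5]>>C=C[O:3][CH2:5]/[C:1](OC(C)=O)=[C:4](/[O-])OC`. O3 bears the negative charge and hangs on a two-carbon alkene unit. C5 is a bare methylene end. Its partner in the double bond is C1. C1 carries two groups: an acetoxy group and the ester carbon C4, which holds a methoxy group and a carbonyl oxygen. So both groups sit on C1, and C5 carries only hydrogens.

The step drawn here, read from left to right, is a conjugate addition to an unsaturated carbonyl compound.

I read the bonds next. O3-C5 forms. C5-C1 drops to a single bond. C1-C4 rises to a double bond. The carbonyl bond at C4 drops to a single bond, and its oxygen carries the negative charge in the product.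

What could one expect from these structures alone? The forecaster reasoned that the ester group on C1 would make C5 electrophilic and would take up the new anion. It expected the acetoxy group to draw further electron density from C5. It thought that this group would give the new anion little help. The forecaster judged that O3 would be the site of highest charge density. C5 should be open to attack. The forecaster concluded that attack should be electronically easy, with a barrier that the addition could cross.

The forecaster also weighed the two sides. It reasoned that a new carbon-oxygen single bond would be favourable at the expense of a carbon-carbon pi bond, but that an ester enolate would be intrinsically less stabilised than an aldehyde enolate. It expected the product side to lie below the separated molecules on balance.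

Now I want a height. What follows is electronic energy at ωB97M-V/def2-TZVP on geometries from B3LYP-D3(BJ)/ma-def2-SVP (with p functions on hydrogen) in a conductor-like polarizable continuum model of dimethyl sulfoxide wherever nothing else is named, with each barrier counted from the separated molecules; the geometries were optimised in that medium too. For this step the calculation gives a barrier in electronic energy above the separated molecules at ωB97M-V/def2-TZVP//B3LYP-D3(BJ)/ma-def2-SVP (with p functions on hydrogen) in a conductor-like polarizable continuum model of dimethyl sulfoxide that comes to 4.3 kcal/mol. On that climb: the blind forecast of 9.0 kcal/mol for the barrier in electronic energy above the separated molecules at ωB97M-V/def2-TZVP//B3LYP-D3(BJ)/ma-def2-SVP (with p functions on hydrogen) in a conductor-like polarizable continuum model of dimethyl sulfoxide came out 4.7 kcal/mol too high.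

That height hangs on the zero I chose. The two molecules can meet first and sit as a complex at the reactant end of the path. I take that minimum as a second starting point. From there the saddle point carries a barrier in electronic energy above the complex of the two partners at ωB97M-V/def2-TZVP//B3LYP-D3(BJ)/ma-def2-SVP (with p functions on hydrogen) in a conductor-like polarizable continuum model of dimethyl sulfoxide that comes to 7.7 kcal/mol.

Now I hold the geometries still and swap the level. On the geometries optimised at B3LYP-D3(BJ)/ma-def2-SVP (with p functions on hydrogen), the saddle point's and those of the minima on both sides, the barrier in electronic energy above the separated molecules in a conductor-like polarizable continuum model of dimethyl sulfoxide comes to 3.2 kcal/mol at B3LYP-D3(BJ)/ma-def2-SVP (with p functions on hydrogen), 3.8 kcal/mol at B3LYP-D3(BJ)/def2-TZVP, 5.4 kcal/mol at ωB97X-D/def2-TZVP and 4.3 kcal/mol at ωB97M-V/def2-TZVP.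

Where does the step lead? I settle that in three short looks. The two sides show a reaction energy in electronic energy between the separate, relaxed molecules of the two sides at ωB97M-V/def2-TZVP//B3LYP-D3(BJ)/ma-def2-SVP (with p functions on hydrogen) in a conductor-like polarizable continuum model of dimethyl sulfoxide that comes to -1.3 kcal/mol. The blind forecast of -6.0 kcal/mol for the reaction energy in electronic energy between the separate, relaxed molecules of the two sides at ωB97M-V/def2-TZVP//B3LYP-D3(BJ)/ma-def2-SVP (with p functions on hydrogen) in a conductor-like polarizable continuum model of dimethyl sulfoxide came out 4.7 kcal/mol too low. The path ends show a reaction energy in electronic energy between the minima at the two ends of the path at ωB97M-V/def2-TZVP//B3LYP-D3(BJ)/ma-def2-SVP (with p functions on hydrogen) in a conductor-like polarizable continuum model of dimethyl sulfoxide that comes to 2.3 kcal/mol. The geometry's own level shows a reaction energy in electronic energy between the minima at the two ends of the path at B3LYP-D3(BJ)/ma-def2-SVP (with p functions on hydrogen) in a conductor-like polarizable continuum model of dimethyl sulfoxide that comes to 3.0 kcal/mol.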